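`C/[N:3]=[C:6](\c1cccc([N+](=O)[O-])c1)[O:2][C:5](C)=O`

The bonds to be made and broken are N3-C5 and O2-C5, and they belong to the step drawn as `C/[N:3]=[C:6](\c1cccc([N+](=O)[O-])c1)[O:2][C:5](C)=O>>C[N:3]([C:6](c1cccc([N+](=O)[O-])c1)=[O:2])[C:5](C)=O`. As drawn, from left to right, this step is a Mumm rearrangement. The reactant, `C/[N:3]=[C:6](/[O:2][C:5](C)=O)c1cccc([N+](=O)[O-])c1`, has an open-chain core built around C6. This carbon bears a benzene ring with a nitro group in the meta position, and it holds a double bond to N3 and a single bond to O2. O2 is joined on its other side to C5, the carbonyl carbon of an acetyl group, whose remaining neighbours are a methyl group and a carbonyl oxygen. N3 has two neighbours, C6 and a methyl group, and no hydrogen. The chain N3, C6, O2, C5 places two atoms between N3 and C5, so the two atoms have no bond between them on this side. The product, `C[C:5](=O)[N:3](C)[C:6](=[O:2])c1cccc([N+](=O)[O-])c1`, is an isomer of the reactant and an imide. In it, N3 has three carbon neighbours: the methyl group, C6 and C5. C6 is now the carbonyl carbon of a meta-nitrobenzoyl group, and O2 is its carbonyl oxygen, with C6 as its sole neighbour. C5 passes from O2 to N3: N3-C5 forms and O2-C5 breaks. C6-O2 rises to a double bond, and C6-N3 drops to a single bond. The acetyl group and the meta-nitrobenzoyl group are both attached to N3 on the product side. The two levels differ in how the energy is computed, not in the structures: the geometries are those of B3LYP-D3(BJ)/def2-SVP; all energies are electronic energies in the gas phase; a reaction energy is the difference between the reactant and the product, each at its lowest located minimum. From B3LYP/def2-SVP to B3LYP-D3(BJ)/def2-SVP this step's reaction energy goes from -17.4 kcal/mol to -18.4 kcal/mol, a shift of -1.0 kcal/mol. Among the 155 steps counted for this class, the median shift is -2.5 kcal/mol, with eight of ten between -3.3 kcal/mol and -1.1 kcal/mol; this step, one of those counted, lies over that span. For a further step of this class, the class's rule gives that step's reaction energy at B3LYP-D3(BJ)/def2-SVP as the one at B3LYP/def2-SVP less 2.5 kcal/mol, usually to within 1.4 kcal/mol, as far as that span reaches from the median; that margin is on the change of level alone; a margin of more than half the median (1.4 kcal/mol on 2.5 kcal/mol) leaves the sign of the shift settled in eight cases of ten and its size open between -3.3 kcal/mol and -1.1 kcal/mol: what carries over is which way, not how far. Applied to this step, the rule turns -17.4 kcal/mol into -19.9 kcal/mol (less 2.5 kcal/mol); the calculation at B3LYP-D3(BJ)/def2-SVP has -18.4 kcal/mol, 1.5 kcal/mol away, outside the margin; the rule aside, only 1.0 kcal/mol separates the value at B3LYP/def2-SVP from the value at B3LYP-D3(BJ)/def2-SVP: the estimate lies further off than that.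

How often such an estimate holds was counted on some computed cases of the class; for further cases it may hold less often.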